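Which bonds have to be made and broken here? Read the labels in the reaction as drawn: `COC(=O)[CH:5]=[N+:9]=[N-:3].CN(C)C(=O)[C:7]#[N:8]>>COC(=O)[C@@H:5]1[N:9]=[N:3][N:8]=[C:7]1C(=O)N(C)C`. The step drawn here, read from left to right, is a 1,3-dipolar cycloaddition of a diazo compound to a cyano group.

What are the two molecules? The diazo compound `COC(=O)[CH:5]=[N+:9]=[N-:3]` has C5 bearing one hydrogen and a methyl ester group, and C5 is doubly bonded to N9. N9 carries the formal positive charge and the terminal N3 the formal negative charge. Its partner `CN(C)C(=O)[C:7]#[N:8]` has C7 joined to the carbonyl carbon of a dimethylamide group and triply bonded to N8. What has to be made? C5-C7 forms between the two carbons, and N3-N8 forms between the two terminal nitrogens. What has to be broken? No bond breaks outright: C5-N9 drops to a single bond, and C7-N8 drops to a double bond. The product `COC(=O)[C@@H:5]1[N:9]=[N:3][N:8]=[C:7]1C(=O)N(C)C` is a five-membered ring of C5, N9, N3, N8 and C7. In it, C5 bears its hydrogen and the ester group, C7 bears the dimethylamide group, and you find no formal charge on N9 or N3.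

Barriers from the separated molecules, in electronic energy, in the gas phase, on geometries optimised at B3LYP-D3(BJ)/def2-SVP. From M06-2X/def2-TZVP to ωB97M-V/def2-TZVP this step's barrier goes from 22.8 kcal/mol to 19.9 kcal/mol: by -2.9 kcal/mol. Computed alike, 57 steps of its class show a median move of -1.9 kcal/mol; eight of ten of those steps lie between -2.9 kcal/mol and -1.0 kcal/mol: this step lies at the lower edge of that span. Take the barrier at M06-2X/def2-TZVP of a next step computed alike and add the median of its class; the barrier at ωB97M-V/def2-TZVP should lie within 1.0 kcal/mol of that: for eight of ten or more of the counted steps the allowance was enough. With nothing added this step's barriers at M06-2X/def2-TZVP and at ωB97M-V/def2-TZVP lie 2.9 kcal/mol apart; adding the median gives 20.9 kcal/mol and leaves 1.0 kcal/mol: within the allowance. This step belongs to the 57 steps counted.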